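`C[N+:3]([C-:1](c1ccc(Br)cc1)[CH:2]=[CH2:9])=[CH2:8]`

Which bonds have to be made and broken among the atoms C8, C9, C1, C2 and N3? You can read them off the reaction as drawn: `C[N+:3]([C-:1](c1ccc(Br)cc1)[CH:2]=[CH2:9])=[CH2:8]>>C[N:3]1[C:1](c2ccc(Br)cc2)=[CH:2][CH2:9][CH2:8]1`. The step drawn here, read from left to right, is a 1,5-electrocyclisation of a C-vinyl azomethine ylide.

Start on the left. What is the reactant? Its reacting atoms form an open chain of five, running C8, N3, C1, C2, C9. N3 carries the positive formal charge and bears a methyl group, and it is double-bonded to C8, a methylene end. C1 carries the negative formal charge; it is bonded to N3 and to C2, and it bears the para-bromophenyl group and no hydrogen. C2 bears one hydrogen and is double-bonded to C9, the other methylene end.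

What has to happen to this chain? Its two methylene ends have to meet: C8-C9 forms. N3-C8 drops to a single bond, C2-C9 drops to a single bond, and C1-C2 rises to a double bond. Does any link of the chain break outright? None does: each atom keeps the neighbours it had, and C8-C9 joins the two ends.

What do you get? The product is a neutral five-membered ring of N3, C1, C2, C9 and C8, with its one double bond between C1 and C2. C1 now bears the para-bromophenyl group on that double bond, and N3, still bearing its methyl group, now carries no formal charge.

On geometries from B3LYP-D3(BJ)/def2-SVP throughout: electronic energies in the gas phase, with barriers from the reactant at its lowest located minimum. This step's barrier reads 10.7 kcal/mol at B3LYP/def2-SVP and 10.8 kcal/mol at B3LYP-D3(BJ)/def2-SVP, a move by +0.1 kcal/mol. Of its class 93 steps are computed alike: for them that move has a median of -0.5 kcal/mol, and eight of ten lie between -1.0 kcal/mol and +0.1 kcal/mol: this step lies at the upper edge of that span. Between B3LYP/def2-SVP and B3LYP-D3(BJ)/def2-SVP the class's median move is small, -0.5 kcal/mol: on a next step of this class computed alike it is the allowance that counts: 0.6 kcal/mol around the barrier at B3LYP/def2-SVP with the median added, as in eight of ten or more of these steps. This step's own sum, 10.2 kcal/mol, misses its barrier at B3LYP-D3(BJ)/def2-SVP by 0.6 kcal/mol: within the allowance; with nothing added the two barriers lie 0.1 kcal/mol apart; this step is itself among the 93 steps counted.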